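`NCC=[CH2:5].O=[C:3]=[NH:9]`

The ring of four atoms in which the bonds change at the saddle point is made up of C3, C5, H5 and N9, in the step `NCC=[CH2:5].O=[C:3]=[NH:9]>>NC/C=[CH:5]/[C:3](=O)[NH2:9]`. The class of this step gathers steps that start from two molecules, drawn from a public data set and recomputed at one level, in each of which, as here, a carbon-carbon bond forms, a hydrogen-nitrogen bond forms, a carbon-hydrogen bond breaks and a carbon-nitrogen double bond becomes a single bond. Of a structure only the changing bonds, and which of them have an atom in common, decide on membership; 10 non-hydrogen atoms is the largest member's size. Allylamine, `NCC=[CH2:5]`, is a chain of three carbons with a primary amino group at its saturated end and a terminal double bond at the other. C5 is the terminal methylene carbon of that double bond; it bears H5 and one further hydrogen, and its neighbour in the double bond bears the aminomethyl group. Isocyanic acid, `O=[C:3]=[NH:9]`, is a chain of oxygen, carbon and nitrogen joined by two double bonds. C3 is its central carbon, double-bonded to the oxygen and to N9, and N9 bears one hydrogen. C3-C5 forms, joining the terminal carbon of allylamine to the central carbon of isocyanic acid. C5-H5 breaks and N9-H5 forms in the same step, which places H5 on the nitrogen. C3-N9 drops to a single bond. New in the product, `NC/C=[CH:5]/[C:3](=O)[NH2:9]`, is a primary amide at the end of a four-carbon chain: C3 now bears C5, the carbonyl oxygen and N9, N9 bears two hydrogens, the former H5 among them, and C5 bears one hydrogen. In this class two molecules meet at the saddle point; level, geometries and harmonic frequencies: B3LYP-D3(BJ)/def2-SVP; ideal gases, 298.15 K, 1 atm each; barriers count from the separated molecules. A free energy of activation holds more than the electronic barrier: the changes in zero-point energy and thermal enthalpy, and the entropy change times minus the temperature. The electronic barrier of this step, 52.9 kcal/mol, becomes 63.4 kcal/mol in free energy: the correction amounts to +10.5 kcal/mol. The entropy term alone comes to +11.8 kcal/mol: at the saddle point two molecules move as one unit, and free motion has turned into vibration. Among 75 steps of this class the correction runs from +7.4 kcal/mol to +11.2 kcal/mol in four cases of five, with +9.0 kcal/mol as its median; the step told here lies inside that range. To estimate a further step of this class, add 9.0 kcal/mol to its electronic barrier and expect to be within 2.2 kcal/mol, as for at least four in five counted steps. On this step the rule predicts 61.9 kcal/mol, the calculation finds 63.4 kcal/mol, 1.5 kcal/mol away, inside the margin.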